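`CC[C:6]#[N+:5][CH2-:4].c1cncc([C:2]#[CH:8])c1>>CC[C:6]1=[N:5][CH2:4][CH:8]=[C:2]1c1cccnc1`

`CC[C:6]#[N+:5][CH2-:4].CC[C:2]#[CH:8]>>CC[C:6]1=[N:5][CH2:4][CH:8]=[C:2]1CC`

Each of the two reactions drawn here, read from left to right, is a 1,3-dipolar cycloaddition of a nitrile ylide to an alkyne.

The single change between the two structures: the group on C2 is 3-pyridyl in the 3-pyridyl member and ethyl in the ethyl member. Everything else in the starting materials is shared. The nitrile ylide is the same molecule in both reactions: C4 is the methylene end with the formal negative charge, N5 has the formal positive charge, and C6 is the nitrile carbon, with an ethyl group of its own. Don't mix that ethyl up with the varied one. The partner is a terminal alkyne, with hydrogen on C8 and the varied group on C2. In the 3-pyridyl member, that group is a pyridine ring, bonded to C2 through a carbon meta to the ring nitrogen.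

Two bonds form, C6-C2 and C4-C8, and none breaks. C2-C8 is a triple bond in the alkyne and a double bond in the product. The carbon-nitrogen triple bond of the ylide is likewise a double bond in the product. Note the position: the varied group stands directly on C2, and C2 is one end of the new bond C6-C2.

Each product is a five-membered ring holding one nitrogen. Going round, the ring runs C6, N5, C4, C8, C2. The ethyl member's product has ethyl on both C6 and C2; the 3-pyridyl member's has ethyl on C6 and the pyridine ring on C2.

Which barrier is the lower is said only for gaps over 1.0 kcal/mol; each structure is the one optimised at B3LYP-D3(BJ)/def2-SVP, whatever the level of its energy; the barriers are given in electronic energy, in the gas phase; for either member a barrier is the height above the separated molecules.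

For the 3-pyridyl member the barrier at B3LYP-D3(BJ)/def2-SVP is 3.2 kcal/mol, for the ethyl member it is 6.1 kcal/mol: the 3-pyridyl member has the lower barrier, by 2.9 kcal/mol.

The 3-pyridyl member's barrier stands at 4.8 kcal/mol and the ethyl member's at 7.6 kcal/mol at B3LYP-D3(BJ)/def2-TZVP, a gap of 2.8 kcal/mol with the 3-pyridyl member as the lower.

Between B3LYP-D3(BJ)/def2-SVP and B3LYP-D3(BJ)/def2-TZVP the two barriers move by +1.6 kcal/mol (the 3-pyridyl member) and +1.5 kcal/mol (the ethyl member); the gap, the ethyl member's barrier less the 3-pyridyl member's, goes from +2.9 kcal/mol to +2.8 kcal/mol: a move of 0.1 kcal/mol.

With 242 pairs of 245 reactions of this class counted, the same change of level moves a barrier by 1.6 kcal/mol in the median and a pair's gap by 0.2 kcal/mol, sizes without sign; eight of ten gaps move by 0.6 kcal/mol or less; the order that is called at B3LYP-D3(BJ)/def2-SVP, in 167 pairs, stands at B3LYP-D3(BJ)/def2-TZVP in 149, is turned round in none and is too close to call in 18; this pair is one of those counted.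

If a further pair of this class is in question, carry the gap over from B3LYP-D3(BJ)/def2-SVP to B3LYP-D3(BJ)/def2-TZVP unchanged and allow 0.6 kcal/mol, which covers eight cases of ten; a single barrier is another matter: its median move, 1.6 kcal/mol, is at least twice the gap's, 0.2 kcal/mol; these numbers are on the change of level alone, not on how true either level is.

This pair's own move of the gap, 0.1 kcal/mol, lies within the 0.6 kcal/mol that covers eight cases of ten; the order of the two holds, with the 3-pyridyl member the lower at B3LYP-D3(BJ)/def2-SVP as at B3LYP-D3(BJ)/def2-TZVP.

How often such an estimate holds was counted on some computed cases of the class; for further cases it may hold less often.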